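`COC(=O)C[C@H]1C(C)(C)[C@@H]2O[C@@]34C[C@@H]2C(=O)[C@]1(C)[C@H]3CC[C@@]1(C)[C@@H](c2ccoc2)OC(=O)[CH2:3][C@:6]14[O:1][C:7](C)=[O:2]`

How is the hydrogen H3 shared between C3 and O2 at the transition state of this step?

Look at the structures as drawn: `COC(=O)C[C@H]1C(C)(C)[C@@H]2O[C@@]34C[C@@H]2C(=O)[C@]1(C)[C@H]3CC[C@@]1(C)[C@@H](c2ccoc2)OC(=O)[CH2:3][C@:6]14[O:1][C:7](C)=[O:2]>>COC(=O)C[C@H]1C(C)(C)[C@@H]2O[C@@]34C[C@@H]2C(=O)[C@]1(C)[C@H]3CC[C@@]1(C)[C@@H](c2ccoc2)OC(=O)[CH:3]=[C:6]14.C[C:7](=[O:1])[OH:2]`

As drawn, the step is a loss of acetic acid from an acetate.

Start with the left side, and take the atoms one at a time. C6 is a ring carbon with no hydrogen on it. It carries the acetate through O1, and its other neighbours are C3 and two ring carbons. O1 is joined to C7, and C7 also bears the carbonyl oxygen O2. C3 stands next to C6, carries H3 and is bonded to the carbonyl carbon of the ring ester.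

Now the right side. The former H3 sits on O2 in acetic acid, O1 is the carbonyl oxygen of that acid, and C3 and C6 are doubly bonded in the ring product.

What has to change, then? O2-H3 forms, while C6-O1 and C3-H3 break. C3-C6 becomes a double bond. Inside the acetate, O1-C7 becomes a double bond and C7-O2 becomes a single bond.

That leaves you with open questions. How long are the three bonds to be made or broken at the transition state? How much bonding does H3 have to each of its two partners there? And what do the two carbon-oxygen bonds of the acetate look like in that same structure?

Take the lengths. In the reactant you find a C3-H3 length of 1.09 Å at the reactant end and C6-O1 at 1.46 Å at the start of the path. The transition state has 1.24 Å for O2-H3 and 1.99 Å for C6-O1 and 1.37 Å for C3-H3. Acetic acid on the right has O2-H3 at 0.98 Å at the end of the path.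

What about the bonding? Note that Wiberg bond orders stem from GFN2-xTB. H3 has C3-H3 with a bond order of 0.39 in the transition state and O2-H3 with a bond order of 0.42. On the ring side, the calculation yields C6-O1 with a bond order of 0.33 and C3-C6 with a bond order of 1.29. Within the acetate unit you read O1-C7 with a bond order of 1.49 and C7-O2 with a bond order of 1.40.

How high is the climb, then?

Counting starts at the starting minimum, in gas-phase electronic energy. A neural network potential named OrbMol v2 provided the geometries and energies. The potential stands in for ωB97M-V/def2-TZVPD. The electronic energies were corrected by a small network trained on like steps at the potential's target DFT level.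

For this step, the calculation shows a barrier that comes to 42.9 kcal/mol. A single starting conformer lies behind the barrier.

And where does the step finish? On the right of the drawing you arrive at an 8.9 kcal/mol reaction energy, between the two end minima, the products staying together as one complex. The electronic energies contain no zero-point energy, and a hydrogen moves in this step.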